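Take the reaction as drawn: `Cl[C:3]([CH:7]=[C:5]=[O:4])=[O:1].C[C:2](C(F)(F)F)=[O:10]>>C[C@:2]1(C(F)(F)F)[O:1][C:3](Cl)=[CH:7][C:5](=[O:4])[O:10]1`. Here C3 carries a chlorine and the oxygen O1, and the chain runs on through C7 to C5 and its oxygen O4. The other molecule, `C[C:2](=[O:10])C(F)(F)F`, brings C2 with a methyl group, a trifluoromethyl group and the oxygen O10. What must happen? O1 forms a new bond to C2, C5 forms a new bond to O10, and a ring closes. Now swap one group. The second member is `[O:4]=[C:5]=[CH:7][C:3](=[O:1])c1ccc(Cl)cc1`, with a 4-chlorophenyl group on C3 where the chlorine stood. C3 forms no new bond itself, but it stands next to O1, which does.

What would you predict from the structures alone? The forecaster reasoned that O1 would donate into C2. It expected the barrier to depend on how electron-rich O1 was. An aryl ring on C3 should push density toward O1 by conjugation. A chlorine on C3 should withdraw density and leave O1 less nucleophilic. The forecaster judged that chlorine would make C5 somewhat more electrophilic, but it thought that gain would be smaller than the loss at O1. The forecaster expected the 4-chlorophenyl member to have the lower barrier, and it guessed a size for the gap.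

Barriers are counted from the separated molecules; unless something else is named they are given in electronic energy, in the gas phase, at ωB97M-V/def2-TZVP//B3LYP-D3(BJ)/def2-SVP. Concerning the direction, the blind forecast that the 4-chlorophenyl member would have the lower barrier holds: the barrier in electronic energy above the separated molecules at ωB97M-V/def2-TZVP//B3LYP-D3(BJ)/def2-SVP in the gas phase for the chloro member, 7.3 kcal/mol, is higher than that for the 4-chlorophenyl member, 3.6 kcal/mol. As for the size of the gap, the blind forecast of 2.0 kcal/mol for the gap by which the 4-chlorophenyl member would lie below the other, both barriers taken in electronic energy above the separated molecules at ωB97M-V/def2-TZVP//B3LYP-D3(BJ)/def2-SVP in the gas phase, came out 1.7 kcal/mol too small, which counts as a hit. Set side by side, the barrier in electronic energy above the separated molecules at ωB97M-V/def2-TZVP//B3LYP-D3(BJ)/def2-SVP in the gas phase of the chloro member lies 3.7 kcal/mol above that of the 4-chlorophenyl member.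

Now the transition states. Bond orders are Wiberg bond orders in the IAO basis, at B3LYP-D3(BJ)/def2-SVP. Begin with O1-C2, the new bond at O1. O1-C2 at the transition state of the 4-chlorophenyl member, 2.11 Å, is longer than that bond at the transition state of the chloro member, 2.06 Å. The share of its change in bond order that O1-C2 has made at the transition state of the 4-chlorophenyl member, 20%, and that at the transition state of the chloro member, 25%, are about the same. Next comes C5-O10, the other new bond. C5-O10 at the transition state of the chloro member, 1.87 Å, is shorter than that bond at the transition state of the 4-chlorophenyl member, 2.08 Å. The share of its change in bond order that C5-O10 has made at the transition state of the 4-chlorophenyl member, 21%, is smaller than that at the transition state of the chloro member, 37%.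

How does each member share out its two bonds? In the chloro member, O1-C2 at the transition state of the chloro member, 2.06 Å, is longer than C5-O10, 1.87 Å. For the 4-chlorophenyl member, O1-C2 at the transition state of the 4-chlorophenyl member, 2.11 Å, and C5-O10, 2.08 Å, are about the same, and C5-O10 and O1-C2 are about equally far along at the transition state of the 4-chlorophenyl member. Where on the path do these saddle points stand? The transition state is early in both members. And where does the step end? The reaction energy in electronic energy between the separate, relaxed molecules of the two sides at ωB97M-V/def2-TZVP//B3LYP-D3(BJ)/def2-SVP in the gas phase for the 4-chlorophenyl member, -30.4 kcal/mol, is lower than that for the chloro member, -19.7 kcal/mol.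

Does the C5-O10 distance at the transition state go along with the barrier in this pair?

In this pair the lower barrier in electronic energy above the separated molecules at ωB97M-V/def2-TZVP//B3LYP-D3(BJ)/def2-SVP in the gas phase goes with the longer C5-O10 distance at the transition state.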